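`C[C:3]([O:5]/[C:8](O)=N\O)=[CH2:6]`

Reading the drawing from the left, C3 carries a methyl group, a double bond to the methylene end C6 and the oxygen O5, and O5 links C3 to C8, which also bears a hydroxyl group and a double bond to a nitrogen with a hydroxyl group of its own: `C[C:3]([O:5]/[C:8](O)=N\O)=[CH2:6]>>C[C:3](=[O:5])[CH2:6]/[C:8](O)=N\O`. What changes in this step is this: a carbon-carbon bond forms, a carbon-oxygen bond breaks, a carbon-oxygen single bond becomes a double bond and a carbon-carbon double bond becomes a single bond; the class of this step holds steps that start from one molecule, taken from a public data set and computed anew, that share one pattern of such changes with it. The class takes in which changing bonds share an atom and leaves out all else in a structure; in size the members go up to 10 non-hydrogen atoms.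

The reactant is a neutral open chain of eight non-hydrogen atoms with no ring, and it is an enol ether: C3 and C6 are the two alkene carbons, and O5 is the ether oxygen between C3 and C8. C6 has two hydrogens. C8 has none; its three neighbours are O5, the hydroxyl oxygen and the nitrogen. In this step C8-O5 breaks and C8-C6 forms. C3-O5 rises to a double bond, and C3-C6 drops to a single bond. At the saddle point the reacting atoms C3, O5, C8 and C6 form a ring of four atoms. The product is a ketone with a new carbon-carbon bond: O5 is now the carbonyl oxygen on C3, and C6 is a methylene group linking the carbonyl carbon to C8.

Barriers from the minimum at the reactant end of the path, in electronic energy, in the gas phase, on geometries optimised at B3LYP-D3(BJ)/def2-SVP. 60.6 kcal/mol at M06-2X/def2-TZVP, 57.3 kcal/mol at ωB97M-V/def2-TZVP: this step's barrier moves by -3.3 kcal/mol between the two. Eight of ten of the 82 steps of its class computed alike show a move between -3.8 kcal/mol and -1.1 kcal/mol, with a median of -3.0 kcal/mol: this step lies inside that span. For a next step of this class computed alike, add the class's median to its barrier at M06-2X/def2-TZVP and allow 1.9 kcal/mol either way for the barrier at ωB97M-V/def2-TZVP: it held in eight of ten or more of these steps. Taken as it is, this step's barrier at M06-2X/def2-TZVP misses the one at ωB97M-V/def2-TZVP by 3.3 kcal/mol; with the median added the sum reads 57.6 kcal/mol and misses by 0.3 kcal/mol: within the allowance. This step is itself among the 82 steps counted.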